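Student: What happens when the four-membered ring of `O=[C:8]1[NH:6][CH2:4][O:7]1` splits into two pieces, and how high is the climb?

A good way in is to listen to somebody who had nothing but the drawn structures. The forecaster thought of a ring fragmentation on first seeing them, a four-membered ring that would part across two opposite bonds and leave two small unsaturated molecules. It reasoned that a four-centre splitting of this sort should be a costly event, since two single bonds would have to be largely given up before the new double bonds pay anything back. The forecaster argued that the lone pairs on O7 and N6 could ease the process, so the barrier should stay under what an all-carbon ring would ask. As for the geometry, the forecaster pictured the bond from N6 to the saturated carbon C4 as the weakest link of the ring, because the nitrogen lone pair was thought to be shared with the carbonyl carbon C8 already. That bond was expected to be clearly stretched at the saddle point. The bond from C8 to O7 was expected to be stretched too, beyond an ordinary single bond, but to a smaller distance than the other. On the position of the saddle point, the forecaster reasoned that the need to break two bonds would keep it in the middle of the path, and its guess was central.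

Now let us go through the same questions slowly, starting from what anyone can read off the drawing. With labels the step is `O=[C:8]1[O:7][CH2:4][NH:6]1>>[O:7]=[CH2:4].O=[C:8]=[NH:6]`. The ring holds four atoms: C4, N6, C8 and O7, joined in that sequence and closed from O7 back to C4. C8 also carries a carbonyl oxygen outside the ring. Two ring bonds break, C4-N6 and C8-O7. What is left is C4 joined to O7, which is `[CH2:4]=[O:7]`, and N6 joined to C8, which is `[NH:6]=[C:8]=O`. C4-O7 rises to a double bond, and N6-C8 rises to a double bond as well. The four reacting atoms are the ring atoms themselves, so the transition state is a ring of four atoms.

Take the geometry next. The optimised ring starts with C4-N6 measuring 1.45 Å at the reactant end of the path and C8-O7 measuring 1.39 Å. At the saddle point the calculation finds C4-N6 measuring 1.90 Å at the transition state. For this distance, the forecast of 2.05 Å for C4-N6 came out 0.15 Å too long, which counts as a hit. The other breaking bond appears with C8-O7 measuring 1.93 Å. The forecast of 1.80 Å for C8-O7 came out 0.13 Å too short, which counts as a hit. The structure is a true saddle point with a single imaginary frequency of 706i cm-1, and the motion along that mode stretches both bonds.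

You asked about the height, and for that we need a convention: the level is M06-2X/def2-TZVP//B3LYP-D3(BJ)/def2-SVP in the gas phase and the energies are given in electronic energy, unless something else is named; a barrier is counted from the minimum at the reactant end of the path. The computed climb is a barrier of 44.1 kcal/mol in electronic energy above the minimum at the reactant end of the path at M06-2X/def2-TZVP//B3LYP-D3(BJ)/def2-SVP in the gas phase. Here the blind forecast of 38.0 kcal/mol for the barrier in electronic energy above the minimum at the reactant end of the path at M06-2X/def2-TZVP//B3LYP-D3(BJ)/def2-SVP in the gas phase came out 6.1 kcal/mol too low. The far end of the path, with the two fragments, lies at a reaction energy of 11.1 kcal/mol in electronic energy between the minima at the two ends of the path at M06-2X/def2-TZVP//B3LYP-D3(BJ)/def2-SVP in the gas phase.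

The remaining question is where on the path the saddle point sits, and lengths alone do not answer it well. Bond orders are the better tool, and a word on what they mean here: the bond orders are of Wiberg's kind, in the IAO basis and the charges are IAO charges, at B3LYP-D3(BJ)/def2-SVP. The two breaking bonds are found with a bond order of 0.43 for C4-N6 at the transition state and a bond order of 0.27 for C8-O7. The two bonds that stay show a bond order of 1.41 for C4-O7 and a bond order of 1.56 for N6-C8. Turned into progress, the two breaking bonds have made 65% of their change in bond order on average. Along the path the bonds change in one stage. On the matter of position, the blind forecast that the transition state would be central does not hold: this is a late transition state.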